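Take the step as drawn, `FC(F)(F)[C:6]#[N+:4][S-:9].FC(F)(F)[C:2]#[CH:8]>>FC(F)(F)[c:6]1[n:4][s:9][cH:8][c:2]1C(F)(F)F`: a trifluoromethyl group sits on C6, next to N4, a second one sits on C2, and C8 carries a hydrogen. S9 stands at the far end of the dipole from C6.

The step drawn here, read from left to right, is a 1,3-dipolar cycloaddition of a nitrile sulfide to an alkyne.

Two bonds form, C6-C2 and S9-C8. The product has a five-membered ring with its two trifluoromethyl groups on neighbouring ring carbons.

What has to be known about such a step? How much it costs, and how much it releases. The forecaster reasoned that both partners would be electron-poor and neither a good donor, which would weaken the frontier-orbital interaction and lift the barrier. The two trifluoromethyl groups should add to that cost as they approach each other. The large and soft sulfur should offset this by bonding easily to C8. The forecaster judged the dipole to be fragile with a weak nitrogen-sulfur linkage. It expected a large payoff from reaching the ring and a strongly downhill reaction.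

Before any number can answer this, its terms must be fixed: unless something else is named, an energy here is an electronic energy at ωB97M-V/def2-TZVP on geometries from B3LYP-D3(BJ)/def2-SVP in the gas phase, and a barrier is counted from the separated molecules. How high, then, is the saddle point? The calculation finds a barrier of 5.7 kcal/mol in electronic energy above the separated molecules at ωB97M-V/def2-TZVP//B3LYP-D3(BJ)/def2-SVP in the gas phase. On the height of the saddle point, the blind forecast of 13.0 kcal/mol for the barrier in electronic energy above the separated molecules at ωB97M-V/def2-TZVP//B3LYP-D3(BJ)/def2-SVP in the gas phase lies 7.3 kcal/mol over the calculated value.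

Is the bare electronic energy the right quantity to quote? With zero-point energy comes a barrier of 6.3 kcal/mol in electronic energy with zero-point energy above the separated molecules at ωB97M-V/def2-TZVP//B3LYP-D3(BJ)/def2-SVP in the gas phase. Enthalpy brings a barrier of 6.0 kcal/mol in enthalpy above the separated molecules at ωB97M-V/def2-TZVP//B3LYP-D3(BJ)/def2-SVP in the gas phase.

The barrier that enters a rate is the climb from the start to the saddle point with the thermal motions of the molecules counted in at a given temperature.

Treated in the harmonic way, free energy yields a barrier of 18.8 kcal/mol in free energy (harmonic, 1 atm) above the separated molecules at ωB97M-V/def2-TZVP//B3LYP-D3(BJ)/def2-SVP in the gas phase. What happens to that figure when the low modes get another treatment? The answer is a barrier of 18.9 kcal/mol in free energy (low modes after Grimme, 1 atm) above the separated molecules at ωB97M-V/def2-TZVP//B3LYP-D3(BJ)/def2-SVP in the gas phase. And the standard state? One choice gives a barrier of 17.1 kcal/mol in free energy (low modes after Grimme, 1 M) above the separated molecules at ωB97M-V/def2-TZVP//B3LYP-D3(BJ)/def2-SVP in the gas phase. Its harmonic counterpart is a barrier of 16.9 kcal/mol in free energy (harmonic, 1 M) above the separated molecules at ωB97M-V/def2-TZVP//B3LYP-D3(BJ)/def2-SVP in the gas phase.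

From where should the count start? The two partners also form a complex, a minimum at the reactant end of the path, and from there the calculation has a barrier of 9.6 kcal/mol in electronic energy above the complex of the two partners at ωB97M-V/def2-TZVP//B3LYP-D3(BJ)/def2-SVP in the gas phase. The same minimum, taken as zero, carries a barrier of 11.4 kcal/mol in free energy (low modes after Grimme, 1 atm) above the complex of the two partners at ωB97M-V/def2-TZVP//B3LYP-D3(BJ)/def2-SVP in the gas phase.

Where does the step lead?

The path has a reaction energy of -97.9 kcal/mol in electronic energy between the minima at the two ends of the path at ωB97M-V/def2-TZVP//B3LYP-D3(BJ)/def2-SVP in the gas phase.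

Another calculation has a reaction energy of -88.5 kcal/mol in electronic energy between the minima at the two ends of the path at B3LYP-D3(BJ)/def2-SVP in the gas phase.

The step shows a reaction energy of -101.9 kcal/mol in electronic energy between the separate, relaxed molecules of the two sides at ωB97M-V/def2-TZVP//B3LYP-D3(BJ)/def2-SVP in the gas phase.

The blind forecast of -62.0 kcal/mol for the reaction energy in electronic energy between the separate, relaxed molecules of the two sides at ωB97M-V/def2-TZVP//B3LYP-D3(BJ)/def2-SVP in the gas phase lies 39.9 kcal/mol over the calculated value.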